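A: Start with what the drawing shows. `[O:7]=[C:3]1[CH2:1][CH:4]=[C:2](C2CC2)[CH2:9]1` is a five-membered ring ketone. C3 carries the carbonyl oxygen O7 and sits between two methylene carbons, C1 and C9. C1 is bonded to C4, a ring carbon with one hydrogen. C9 is bonded to C2, which bears the cyclopropyl group, and C2 and C4 share the ring double bond.

B: So the cyclopropyl group stands on a carbon next to C9, and C4 stands between that carbon and C1. What must change?

A: C1-C3 and C9-C3 break, and C3 leaves with O7 as carbon monoxide. C1-C4 rises to a double bond, C2-C9 rises to a double bond, C3-O7 rises to a triple bond, and C4-C2 drops to a single bond. What stays behind is the diene `C=CC(=C)C1CC1`, with the cyclopropyl group on an inner carbon. The other product is `[C-]#[O+]`.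

B: What would one expect from the structures alone?

A: The forecaster reasoned that two carbon-carbon sigma bonds would have to be cut while the payoff of diene and carbon monoxide would arrive only at the end. It expected the ring to give back little energy as it opened. It concluded that the cyclopropyl group would lower the cost by a small amount.

B: And the two breaking bonds, would they be equal partners?

A: The forecaster assumed that the substitution would break the symmetry. It reasoned that C1-C3 would lengthen ahead of C9-C3. Stretching C1-C3 should place partial radical character on C2, where the cyclopropyl group could stabilize it. Stretching C9-C3 would put the cyclopropyl group on an unstabilizing central position.

B: Any intermediate? And where would the transition state sit?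

A: It expected one transition state and a single continuous descent to products, with no intermediate. It judged that the transition state should lie roughly midway because both bonds should be considerably stretched by then and the diene should still be unfinished. The carbon-oxygen bond should also still be short of its final length.

B: Then walk the path. On what terms are the numbers given?

A: What follows is electronic energy at B3LYP-D3(BJ)/def2-SVP in the gas phase wherever nothing else is named, with each barrier counted from the minimum at the reactant end of the path. Also, charges are IAO charges and bond orders are Wiberg bond orders in the IAO basis. Keep an eye on C3 and its two neighbours: at 26% of the stretch of the path in which the bonds change the electronic energy at B3LYP-D3(BJ)/def2-SVP in the gas phase is 40.1 kcal/mol above the minimum at the reactant end of the path, with C1-C3 at 1.87 Å (bond order 0.74), C9-C3 at 1.82 Å (0.76).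

B: Where does the summit lie, and how high is it?

A: The transition state lies at 51% of the stretch of the path in which the bonds change, and the blind forecast that the transition state would be central holds: judged by how far the bond changes have come, the transition state is central. The summit stands at a barrier of 54.4 kcal/mol in electronic energy above the minimum at the reactant end of the path at B3LYP-D3(BJ)/def2-SVP in the gas phase, next to a barrier of 56.8 kcal/mol in electronic energy above the minimum at the reactant end of the path at ωB97M-V/def2-TZVP//B3LYP-D3(BJ)/def2-SVP in the gas phase. Regarding the height, the blind forecast of 48.0 kcal/mol for the barrier in electronic energy above the minimum at the reactant end of the path at B3LYP-D3(BJ)/def2-SVP in the gas phase lies 6.4 kcal/mol under the calculated value.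

B: Do C1-C3 and C9-C3 go one after the other?

A: Follow each bond to the middle of its change. C1-C3 reaches half of its change at 45% of the stretch of the path in which the bonds change, and C9-C3 reaches half of its change at 47% of that stretch. C1-C3 and C9-C3 are about equally far along at the transition state. The blind forecast that C1-C3 would change before C9-C3 along the path does not hold: along the path C1-C3 and C9-C3 change together.

B: And beyond the summit, what is left of the two bonds?

A: Here is the same pair on the descent: at 98% of the stretch of the path in which the bonds change the electronic energy at B3LYP-D3(BJ)/def2-SVP in the gas phase is 37.8 kcal/mol above the minimum at the reactant end of the path, with C1-C3 at 2.70 Å (bond order 0.05), C9-C3 at 2.66 Å (0.06). The blind forecast that the path would run in one stage holds: the path runs in one stage.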